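Look at what stands on the reacting atoms in `CC(=O)c1ccc([C:5](=[CH2:2])[N-:9][N+:7]#[C:6]C)cc1>>CC(=O)c1ccc([C:5]2=[N:9][N:7]=[C:6](C)[CH2:2]2)cc1`: C6 bears a methyl group, C5 bears a phenyl ring with an acetyl group at the para position, and C2 is a methylene end with two hydrogens. The step drawn here, read from left to right, is a 1,5-electrocyclisation of an N-vinyl nitrile imine. The reactant is an open chain of five reacting atoms, running C2, C5, N9, N7, C6. C2 is joined to C5 by a double bond, and C5 is joined to N9 by a single bond. N9 carries the formal negative charge and N7 the formal positive charge. N7 is tied to C6 by a triple bond. The acetyl group lies outside this chain, and its carbonyl is drawn alike on both sides of the arrow. The arrow joins the two ends of the chain: the one new bond is C6-C2, between the methylene carbon and the carbon that bears the methyl group. C5-C2 drops to a single bond. N9-C5 rises to a double bond. C6-N7 goes from a triple to a double bond. N9-N7 is drawn as a single bond on both sides. No bond is drawn as breaking, and no hydrogen changes place. What is new in the product is a five-membered ring with no formal charges: C2 is now a ring methylene between C5 and C6, C5 carries the aryl ring and a double bond to N9, and C6 carries the methyl group and a double bond to N7. Counted from the reactant at its lowest located minimum: electronic energies, gas phase, geometries from B3LYP-D3(BJ)/def2-SVP throughout. This step's barrier reads 17.5 kcal/mol at B3LYP-D3(BJ)/def2-SVP and 16.3 kcal/mol at B3LYP-D3(BJ)/def2-TZVP, a move by -1.2 kcal/mol. In its class, 52 steps computed alike, the same change comes to -1.1 kcal/mol in the median and to between -1.4 kcal/mol and -0.9 kcal/mol in eight of ten: this step lies inside that span. A next step of this class computed alike: its barrier at B3LYP-D3(BJ)/def2-SVP plus the class's median, give or take 0.3 kcal/mol, is what to expect at B3LYP-D3(BJ)/def2-TZVP: it held in eight of ten or more of these steps. For this step the sum is 16.4 kcal/mol and the barrier at B3LYP-D3(BJ)/def2-TZVP 16.3 kcal/mol: 0.1 kcal/mol apart, within the allowance; taken as it is, the barrier at B3LYP-D3(BJ)/def2-SVP misses that at B3LYP-D3(BJ)/def2-TZVP by 1.2 kcal/mol; this step is one of the 52 steps counted.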